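How high is the barrier for this step? Start with the drawing. `[Rh+2:6]<-1<-2<-3<-4([O:1]C(C)=[O:5])(<-[cH]5[cH]4[cH]3[cH-]1[cH]52)<-[n:2]1c(-c2[cH:4]c(C)ccc2)[n+](c2c(n1)C(C)(OC2(C)C)C)[O-]>>[Rh+2:6]<-1<-2<-3<-4<-5(<-[O:1]=C(C)[OH:5])([c:4]6c(C)cccc6-c6[n:2]5nc5C(C)(OC(c5[n+]6[O-])(C)C)C)<-[cH]5[cH-]4[cH]1[cH]3[cH]25` Arrows mark ligand atoms that lend electrons to the metal, and neighbouring carbons with arrows are held side-on as one unit. The origin of both energies and geometries is OrbMol v2, which is a neural network potential. At the start Rh6 holds cyclopentadienyl and acetate. N2 of the nitrogen ring also sits on the metal, and the carbon next to it carries the aryl ring that holds C4, with a methyl group on the far side of C4. The system is a singly charged cation, treated without a counterion. At the start C4 touches Rh6, though the drawing shows no bond. By the drawing, Rh6-C4 and H4-O5 form, and C4-H4 breaks. The drawing shows a metalation of an aromatic carbon by rhodium, with the proton passed to a bound carboxylate. Opening the carboxylate chelate comes before this step and is not in the barrier.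

A forecaster was given the kind of step, the drawing and a short note on the start, and no number. It reasoned that C4 already leaned on the metal, so part of the cost of approach had been paid and a short concerted deprotonation was likely, with O5 reaching H4 while Rh6 took the carbon. The bare cyclopentadienyl ring left the metal electrophilic and uncrowded, and the cationic charge and electron-poor heterocycle acidified H4 a little, all of which pointed to a low barrier. Against that, it weighed the methyl group flanking C4 and the need to bring the two rings almost into one plane as the metallacycle closed, and it settled on a moderate barrier rather than a very low one. It judged the swap of a carbon-hydrogen bond and a rhodium-oxygen bond for a rhodium-aryl bond and an oxygen-hydrogen bond as roughly even, with the chelate gain offsetting the lost anionic oxygen donor and the methyl strain, and it committed to slightly uphill. At the transition state it pictured Rh6-C4 as almost finished and C4-H4 as clearly stretched, with the hydrogen roughly midway but still nearer carbon.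

Now for the calculation. OrbMol v2 approximates ωB97M-V/def2-TZVPD, and a small network taught at this level on like steps corrected its electronic energies. Zero-point energy is left out of the electronic energies, while a hydrogen moves in this step. Gas-phase electronic energy is meant, measured from the first minimum. Your answer is a climb of 5.0 kcal/mol to the saddle point. The barrier is that of a single initial conformer. For the barrier the forecast came to 10.0 kcal/mol, 5.0 kcal/mol too high. Counted from the start, the final form is 14.7 kcal/mol lower, and for the end minus the start the forecast was 1.0 kcal/mol, 15.7 kcal/mol too high. The final form asks 19.7 kcal/mol for the reverse step. Rh6-C4 measures 2.20 Å in the transition state, against 2.44 Å before the step and 2.03 Å after the step, and the guess for Rh6-C4 at the saddle point, 2.19 Å, came out 0.01 Å too short. Before the step C4-H4 is 1.09 Å, at the transition state 1.27 Å, and on C4-H4 in the transition structure the forecaster named 1.34 Å, which is 0.07 Å too long. H4-O5 is 1.40 Å in the transition structure and 0.98 Å after the step. The angle C4-H4-O5 is 168° at the saddle point, and at the transition state the angle O1-Rh6-C4 comes to 100°. Rh6-N2 is 2.08 Å before the step, 2.07 Å at the saddle and 2.05 Å after the step. Rh6-O1 passes from 2.02 Å through 2.06 Å at the saddle point to 2.14 Å. The angle N2-Rh6-C4 is 77° at the saddle and 79° after the step.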